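At the reactant end of the path, before any bond has started to change, a single molecule stands on the left of the reaction as drawn: `C[n:7]1[n:1][n:4][c:6](-c2ccc(-c3ccc(F)cc3)cc2)[n:9]1>>C[N-:7][N+:9]#[C:6]c1ccc(-c2ccc(F)cc2)cc1.[N:1]#[N:4]`

The step drawn here, read from left to right, is a loss of dinitrogen from a 2,5-disubstituted tetrazole to a nitrile imine.

What does the ring hold at this end? It is a five-membered ring of four nitrogens and one carbon. Going round it, N7 is joined to N1, N1 to N4, N4 to C6, C6 to N9, and N9 back to N7. The reactant is drawn with no formal charge, and all five ring atoms carry labels as reacting atoms.

What do those atoms bear? N7 bears a methyl group, and it is the one ring nitrogen with a substituent. C6 bears an aryl group: a benzene ring attached directly to C6, with a second benzene ring para to that attachment. This second ring has a fluorine para to the link between the two rings. N1, N4 and N9 bear no substituent. N9 stands between the two substituted ring atoms, N7 and C6. On the other side of the ring, N1 sits next to N7 and N4 next to C6.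

Which bonds break? Two do: C6-N4 and N7-N1. They are the two ring bonds that tie the pair N1 and N4 to the remaining ring atoms. No new bond forms between atoms that were apart in the reactant.

What becomes of the pair? N1 and N4 leave as a molecule of dinitrogen, and N1-N4 is drawn as a triple bond in that product.

What stays behind? An open chain of three atoms remains, with N9 in the middle, C6 at one end and N7 at the other. C6-N9 is drawn as a triple bond in this product. N9 stays joined to N7 and carries a formal positive charge, and N7 carries a formal negative charge, so the chain is neutral overall. C6 keeps its aryl group and N7 keeps its methyl group. The two benzene rings and the fluorine stand outside the reacting atoms and are drawn alike on both sides. One molecule has become two.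

At B3LYP-D3(BJ)/def2-SVP in the gas phase: electronic energies, counted from the minimum at the reactant end of the path; a bond's progress is the share made of its change in Wiberg bond order between the path's two ends. The barrier comes to 44.0 kcal/mol, the reaction energy to +25.4 kcal/mol. The saddle point has C6-N4 at 1.83 Å (bond order 0.50) and N7-N1 at 2.15 Å (bond order 0.33).

The 215 steps of its class, computed alike, have a median of 68% for how far the two breaking bonds have come at the saddle point, and eight of ten lie between 67% and 70%; here it is 69% on the mean: this step lies at the upper edge of that span, within a point of its end. These steps split at their median reaction energy, +18.9 kcal/mol: the less uphill half has its saddle points at a median of 68%, the other half at 68%: within a point of each other: in this class the two halves do not part; this step is of the more uphill half. Three classes, computed alike and ordered by their median reaction energies, each with that median and, behind it, the median of how far the bonds have come at its saddle points: 449 steps of the kind a 1,3-dipolar cycloaddition of a sulfine (a thiocarbonyl oxide) to an alkene: -32.0 kcal/mol, 37%; 162 steps of the kind a [3,3]-sigmatropic rearrangement of an allylic cyanate or thiocyanate to an isocyanate or isothiocyanate: -29.8 kcal/mol, 38%; this step's own class, 215 steps: +18.9 kcal/mol, 68%. A next step of this step's class has 2 points to allow for around the class's median: eight of ten or more of its steps keep within that. At the more reliable ωB97M-V/def2-TZVP the median reaction energy for the 1,3-dipolar cycloaddition of a sulfine to an alkene would be about -28 kcal/mol in place of -32.0 kcal/mol.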